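Question: how does `O=COC(O)O` come apart into `O=C(O)O` and `C=O`, where does the transition state lie, and how high is the barrier?

Start with the structures as drawn, `O=[CH:7][O:1][CH:9](O)O>>O[C:9](O)=[O:1].O=[CH2:7]`. C9 carries two hydroxyl groups, the hydrogen H9 and the oxygen O1. O1 is the bridge of the molecule: on its other side sits C7, a formyl carbon with its own carbonyl oxygen and one hydrogen. Four changes turn this molecule into the two products. C9-H9 breaks. C7-H9 forms. C7-O1 breaks. C9-O1 rises to a double bond. The reacting atoms H9, C9, O1 and C7 form a ring of four atoms at the transition state.

What would one expect from these structures alone? The forecaster reasoned that the two hydroxyl groups on C9 push electron density toward that carbon and make H9 hydridic. It reasoned that the positive character left on C9 would be taken up by O1 and both hydroxyl groups. The forecaster pictured C7 as the carbon that could take up a hydride at the expense of its bond to O1. The four-membered arrangement was expected to be costly, since the angle at O1 would have to close to bring H9 over C7. On the sequence, the forecaster argued that the bond from C7 to H9 should be made ahead of the rupture of the bond from C7 to O1, since an opposite sequence would leave an unstabilised formyl cation. The forecaster concluded that the transition state would be central, and that the path would run in one stage with no hidden intermediate.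

Now the path itself, from the reactant end to the product end. Two conventions are needed: the level is B3LYP-D3(BJ)/def2-SVP in the gas phase and the energies are given in electronic energy, unless something else is named; a barrier is counted from the minimum at the reactant end of the path; and the charges are IAO charges and the bond orders are of Wiberg's kind, in the IAO basis.

The place to look at is the middle of the stretch, where H9 stands between its two carbons: 49% into the stretch of the path in which the bonds change, the electronic energy at B3LYP-D3(BJ)/def2-SVP in the gas phase stands at 55.7 kcal/mol above the minimum at the reactant end of the path; C7-H9 is 1.46 Å long (bond order 0.33), C9-H9 is 1.37 Å long (0.48), C7-O1 is 1.58 Å long (0.67). As to where the top lies, the transition state comes at 53% of the stretch of the path in which the bonds change. The blind forecast that the transition state would be central holds: judged by how far the bond changes have come, the transition state is central.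

How high is that top? The calculation finds a 57.0 kcal/mol barrier in electronic energy above the minimum at the reactant end of the path at B3LYP-D3(BJ)/def2-SVP in the gas phase. A single-point energy on the same geometry yields a 58.5 kcal/mol barrier in electronic energy above the minimum at the reactant end of the path at ωB97M-V/def2-TZVP//B3LYP-D3(BJ)/def2-SVP in the gas phase. On the height, the blind forecast of 40.0 kcal/mol for the barrier in electronic energy above the minimum at the reactant end of the path at B3LYP-D3(BJ)/def2-SVP in the gas phase lies 17.0 kcal/mol under the calculated value.

Do the bonds at C7 change one after the other? In the optimised saddle point, C7-H9 and C7-O1 are about equally far along at the transition state. Concerning the sequence, the blind forecast that C7-H9 would change before C7-O1 along the path stays open: the calculation does not settle it. For the shape of the path, the forecast that the path would run in one stage holds: along the path the bonds change in one stage.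

What remains is the product end, where the thing to look at is the distance between the two fragments across O1 and the place of H9: 99% into the stretch of the path in which the bonds change, the electronic energy at B3LYP-D3(BJ)/def2-SVP in the gas phase stands at 15.9 kcal/mol above the minimum at the reactant end of the path; C7-H9 is 1.13 Å long (bond order 0.90), C9-H9 is 2.22 Å long (0.00), C7-O1 is 1.99 Å long (0.18).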